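Question: how high is the barrier of the step below, and where does it stand among the steps of its class? Beside the reacting atoms stand a carbonyl oxygen and an aziridine ring, and the step is `O=[C:8]([CH3:9])[C@H:5]1CN1>>O=[C:8]=[CH2:9].C1N[CH2:5]1`. The steps classed with this one are steps that start from one molecule, taken from two public data sets and computed anew; they share one pattern of bonds with it: a carbon-hydrogen bond forms, a carbon-carbon bond breaks, a carbon-hydrogen bond breaks and a carbon-carbon single bond becomes a double bond. The class takes in which changing bonds share an atom and leaves out all else in a structure; in size the members go up to 10 non-hydrogen atoms.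

The reactant is a ketone. Its carbonyl carbon C8 bears the oxygen, the methyl carbon C9 and C5, a ring carbon of an aziridine. The aziridine ring consists of C5, an unlabelled methylene carbon and a nitrogen that carries one hydrogen. C5 bears one hydrogen of its own and is a stereocentre as drawn. H9 is one of the three hydrogens on C9. C8-C5 breaks, which splits the molecule into two fragments. C9-H9 breaks, and H9 passes to C5, where C5-H9 forms. C9-C8 rises to a double bond. At the saddle point C5, C8, C9 and H9 form a ring of four atoms. The products are ketene, `[CH2:9]=[C:8]=O`, with C8 doubly bonded to both oxygen and C9 and with C9 a methylene end, and aziridine, `C1[CH2:5]N1`, where C5 now bears the former H9 beside its own hydrogen.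

Counted from the minimum at the reactant end of the path: electronic energies, gas phase, geometries from B3LYP-D3(BJ)/def2-SVP throughout. -0.4 kcal/mol: by so much this step's barrier moves from B3LYP/def2-SVP, 89.6 kcal/mol, to B3LYP-D3(BJ)/def2-SVP, 89.2 kcal/mol. Of its class 309 steps are computed alike: for them that move has a median of -0.2 kcal/mol, and eight of ten lie between -0.6 kcal/mol and +0.3 kcal/mol: this step lies inside that span. In the median the class hardly moves, by -0.2 kcal/mol: what matters is the allowance; for a next step computed alike expect the barrier at B3LYP-D3(BJ)/def2-SVP within 0.5 kcal/mol of its barrier at B3LYP/def2-SVP plus the class's median: in the class itself that held for eight of ten or more of the steps. With nothing added this step's barriers at B3LYP/def2-SVP and at B3LYP-D3(BJ)/def2-SVP lie 0.4 kcal/mol apart; with the median added the sum reads 89.4 kcal/mol and misses by 0.2 kcal/mol: within the allowance. The 309 steps counted include this step.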